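`CC/[C:5]([CH3:2])=[CH:9]/[CH:6]=[O:1]>>CC[C:5](=[CH2:2])/[CH:9]=[CH:6]\[OH:1]`

`COc1cccc(/[C:5]([CH3:2])=[CH:9]/[CH:6]=[O:1])c1>>COc1cccc([C:5](=[CH2:2])/[CH:9]=[CH:6]\[OH:1])c1`

Each of the two reactions drawn here, read from left to right, is a [1,5] sigmatropic shift of hydrogen from a methyl group, cis to the carbonyl group, to the oxygen of an enone or enal, giving a dienol.

The single change between the two structures is the group on C5: an ethyl group in the ethyl member and a 3-methoxyphenyl group in the 3-methoxyphenyl member. Each starting molecule is an aldehyde with a carbon-carbon double bond next to the carbonyl group. C6 is the aldehyde carbon, doubly bonded to O1 and singly bonded to C9, and C9 is doubly bonded to C5. C5 also holds the methyl carbon C2, which carries H2.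

In both reactions the H2-C2 bond breaks and the H2-O1 bond forms. C2-C5 rises to a double bond, C5-C9 drops to a single bond, C9-C6 rises to a double bond, and C6-O1 drops to a single bond.

The changed group stands directly on C5, an atom of the reacting chain and the neighbour of C2, the carbon that gives up H2. C5 keeps its three neighbours throughout. In the 3-methoxyphenyl member, the methoxy group stands on the ring, meta to the ring carbon bonded to C5.

Each product is a dienol, with a methylene end at C2, double bonds at C2-C5 and C9-C6, and a hydroxyl group made of O1 and H2 on C6.

For either member a barrier is the height above the reactant at its lowest located minimum; every barrier below is an electronic energy at B3LYP-D3(BJ)/def2-SVP; two barriers that lie 1.0 kcal/mol or less apart count as too close to call; the energies in both media rest on the geometries optimised in the gas phase.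

The ethyl member's barrier stands at 27.8 kcal/mol and the 3-methoxyphenyl member's at 26.5 kcal/mol in the gas phase; the 3-methoxyphenyl member's is the lower by 1.3 kcal/mol.

For the ethyl member the barrier in a conductor-like polarizable continuum model of toluene is 28.3 kcal/mol, for the 3-methoxyphenyl member it is 27.1 kcal/mol; the 3-methoxyphenyl member's is the lower by 1.2 kcal/mol.

The ethyl member's barrier moves by +0.5 kcal/mol from the gas phase to the conductor-like model of toluene, the 3-methoxyphenyl member's by +0.6 kcal/mol; taken as the 3-methoxyphenyl member's barrier less the ethyl member's, the gap is -1.3 kcal/mol in the gas phase and -1.2 kcal/mol in the conductor-like model of toluene, a move of 0.1 kcal/mol.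

Among 148 counted pairs that 120 reactions of the class form, the same change of medium moves a barrier by 0.6 kcal/mol in the median and a pair's gap by 0.1 kcal/mol, sizes without sign; eight of ten gaps move by 0.2 kcal/mol or less; of the 54 pairs whose gap is called in the gas phase, the order in the conductor-like model of toluene is the same in 48, the reverse in none and too close to call in 6; this pair is among those counted.

Where a further pair of the class comes in, what the gap is in the gas phase serves as the estimate in the conductor-like model of toluene, and eight of ten stay within 0.2 kcal/mol of that; against a gap's 0.1 kcal/mol, a barrier's own median move is 0.6 kcal/mol: twice as much or more; what is counted is what the change of medium does to a pair's gap, not the error of the continuum model.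

The gap of this pair moves by 0.1 kcal/mol, which lies within the 0.2 kcal/mol that covers eight cases of ten; the 3-methoxyphenyl member has the lower barrier in the gas phase and in the conductor-like model of toluene alike: the order holds.

How often such an estimate holds was counted on some computed cases of the class; for further cases it may hold less often.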